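Notes to self on the carboxamide shift. What the forecaster could see: the two drawn structures, the list of bonds that change, the level and the medium. What it could not see: any energy, any length, any bond order from the calculation.

The structures. The reactant is `[H]/N=[C:3]([C:8](N)=O)/[C:9](O)=[CH:1]/N`, the product `N=[C:3]=[C:9](O)[CH:1](N)[C:8](N)=O`. In the reactant C3 carries the imine nitrogen and the carboxamide carbon C8. C9 carries the hydroxyl group and is drawn doubly bonded to C1, which carries an amino group and one hydrogen. In the product the carboxamide sits on C1, and C3 is drawn with a double bond to nitrogen and a double bond to C9. So C8-C3 breaks. C8-C1 forms. C9-C3 rises to a double bond. C9-C1 drops to a single bond. The reacting atoms C8, C3, C9 and C1 make a ring of four atoms at the saddle point.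

The forecast, in brief. The forecaster pictured C1 attacking the carbonyl carbon C8 while C8 lets go of C3. It reasoned that moving a carbon group across a four-membered arrangement should be costly in itself, since the migrating carbon would have to bridge both ends of the backbone and could overlap poorly with both at once. The forecaster thought that the carbonyl on C8 would ease the bridging geometry, and that the amino group on C1 and the hydroxyl group on C9 would help further. The barrier was guessed by weighing that cost against those helps. The forecaster judged the cumulated product to be the less stable side, so it expected a late transition state. For the two bonds to C8 it expected the forming one to be already fairly short and the breaking one to be stretched somewhat further.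

Now the calculation, geometry to start with. The optimised saddle point has a single imaginary frequency of 673i cm-1, and it shows C8-C1 measuring 2.06 Å at the transition state. On that distance, the forecast of 2.00 Å for C8-C1 is 0.06 Å shorter than the calculated value and counts as a hit. For reference, the finished bond appears as C8-C1 measuring 1.54 Å at the product end of the path. The bond that is given up starts as C8-C3 measuring 1.52 Å at the reactant end of the path, and the saddle point has C8-C3 measuring 2.04 Å at the transition state. The forecast of 2.12 Å for C8-C3 is 0.08 Å longer than the calculated value and counts as a hit.

Next question: how far has each bond come at that point? A convention is needed here: by bond order is meant the Wiberg bond order in the IAO basis, by charge the IAO charge, at B3LYP-D3(BJ)/def2-SVP. The two bonds to C8 show a bond order of 0.39 for C8-C1 at the transition state and a bond order of 0.37 for C8-C3. Along the backbone the calculation has a bond order of 1.48 for C9-C3 and a bond order of 1.14 for C9-C1. In terms of progress, C8-C1 has made 42% of its change in bond order, and C8-C3 has made 61% of its change in bond order. On average the two forming and breaking bonds stand at 52% of their change in bond order. Regarding where the saddle point lies along the path, the blind forecast that the transition state would be late does not hold: the saddle point is central. Also worth keeping: along the path the bonds change in one stage, with a synchronicity of 0.81 at the transition state.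

Last, how high is it? The convention for energies: unless something else is named, an energy here is an electronic energy at ωB97M-V/def2-TZVP on geometries from B3LYP-D3(BJ)/def2-SVP in the gas phase, and a barrier is counted from the minimum at the reactant end of the path. Between the two ends of the path the calculation finds a 24.7 kcal/mol reaction energy in electronic energy between the minima at the two ends of the path at ωB97M-V/def2-TZVP//B3LYP-D3(BJ)/def2-SVP in the gas phase. The geometry level itself yields a barrier in electronic energy above the minimum at the reactant end of the path at B3LYP-D3(BJ)/def2-SVP in the gas phase that comes to 80.2 kcal/mol. A second functional on the same structures gives a barrier in electronic energy above the minimum at the reactant end of the path at M06-2X/def2-TZVP//B3LYP-D3(BJ)/def2-SVP in the gas phase that comes to 82.4 kcal/mol. The reference value for these notes is a barrier in electronic energy above the minimum at the reactant end of the path at ωB97M-V/def2-TZVP//B3LYP-D3(BJ)/def2-SVP in the gas phase that comes to 81.9 kcal/mol. Set against this number, the blind forecast of 39.0 kcal/mol for the barrier in electronic energy above the minimum at the reactant end of the path at ωB97M-V/def2-TZVP//B3LYP-D3(BJ)/def2-SVP in the gas phase lies 42.9 kcal/mol under the calculated value.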